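`CO[C:8](=[CH2:3])[O:7][CH2:2][C:1]#[C:5]C1CCCC1>>CO[C:8]([CH2:3][C:5](C1CCCC1)=[C:1]=[CH2:2])=[O:7]`

`CO[C:8](=[CH2:3])[O:7][CH2:2][C:1]#[C:5]c1cccc(C#N)c1>>CO[C:8]([CH2:3][C:5](c1cccc(C#N)c1)=[C:1]=[CH2:2])=[O:7]`

Read from left to right, both reactions drawn here are of one class: each is a propargyl Claisen-type [3,3]-sigmatropic rearrangement to an allene.

The cyclopentyl member and the 3-cyanophenyl member share the same working part. C8 holds a methoxy group, the oxygen O7 and a double bond to the methylene end C3. O7 is joined to the methylene carbon C2, and C2 is joined to C1, one end of the triple bond C1-C5. In each reaction C3-C5 forms and O7-C2 breaks, and the reacting atoms C3, C8, O7, C2, C1 and C5 make up a ring of six atoms at the transition state. Around that ring, C8-O7 rises to a double bond, C3-C8 drops to a single bond, C2-C1 rises to a double bond, and C1-C5 goes from a triple bond to a double bond. The one group that differs sits on C5, an atom that gains a bond. In the cyclopentyl member it is a saturated ring of five carbons, joined to C5 through one ring carbon. In the 3-cyanophenyl member it is a benzene ring, joined to C5 through one ring carbon, with a cyano group at the meta position of that ring. Each product is a methyl ester: C8 holds the methoxy group and the carbonyl oxygen O7, and C3 is a methylene link between C8 and C5. C5, C1 and C2 make up the allene, with C2 as its terminal methylene and the varied group on C5.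

Each structure is the one optimised at B3LYP-D3(BJ)/def2-SVP, whatever the level of its energy; the kind of energy and the medium stay the same throughout: electronic energy, in the gas phase; gaps of 1.0 kcal/mol or less are left uncalled; a barrier means, for both members, the height above the reactant at its lowest located minimum.

At B3LYP/def2-SVP the calculation gives 23.4 kcal/mol for the cyclopentyl member and 25.1 kcal/mol for the 3-cyanophenyl member; between the two lies a gap of 1.7 kcal/mol, the cyclopentyl member being the lower.

The cyclopentyl member's barrier stands at 22.0 kcal/mol and the 3-cyanophenyl member's at 20.6 kcal/mol at B3LYP-D3(BJ)/def2-SVP: the two lie 1.4 kcal/mol apart, and the 3-cyanophenyl member has the lower barrier.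

Going from B3LYP/def2-SVP to B3LYP-D3(BJ)/def2-SVP, the barrier of the cyclopentyl member moves by -1.4 kcal/mol, that of the 3-cyanophenyl member by -4.5 kcal/mol; with its sign, as the 3-cyanophenyl member's barrier less the cyclopentyl member's, the gap reads +1.7 kcal/mol and then -1.4 kcal/mol: a move of 3.1 kcal/mol.

Over 100 counted pairs, made of 73 reactions of this class, barriers move by 3.0 kcal/mol in the median, gaps by 0.7 kcal/mol, each taken without its sign; in eight of ten pairs the gap moves by 1.1 kcal/mol at most; taken over the 80 pairs whose gap is called at B3LYP/def2-SVP: the same order at B3LYP-D3(BJ)/def2-SVP in 66, the other order in 3, too close to call in 11; this pair is one of those counted.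

As for a further pair of this class, carry the gap over from B3LYP/def2-SVP to B3LYP-D3(BJ)/def2-SVP unchanged and allow 1.1 kcal/mol, which covers eight cases of ten; a barrier by itself moves by 3.0 kcal/mol in the median, at least twice as far as a gap (0.7 kcal/mol); what is counted is what the change of level does to a pair's gap, not the error of either level.

For this pair the gap's move is 3.1 kcal/mol: beyond the 1.1 kcal/mol that covers eight cases of ten; the pair's order turns: the cyclopentyl member has the lower barrier at B3LYP/def2-SVP, the 3-cyanophenyl member at B3LYP-D3(BJ)/def2-SVP.

How often such an estimate holds was counted on some computed cases of the class; for further cases it may hold less often.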